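Start with what the drawings show, `C/C=C/[CH:4](O)[OH:3]` beside `O[CH:4]([OH:3])C1CN1`, before asking anything of a calculation. In both diols C4 carries two hydroxyl groups and the hydrogen H4, and the hydroxyl oxygen O3 carries H3. The third group on C4 is the one change: a trans propenyl group in one member, an aziridin-2-yl group in the other. It therefore sits directly on a reacting atom. The drawn step is the same in both: H3-H4 forms, C4-H4 breaks, O3-H3 breaks and C4-O3 rises to a double bond. At the transition state the reacting atoms form a ring of four atoms.

What might the group on C4 do to this step? The forecaster reasoned that a group able to feed electrons into C4 or to conjugate with the forming carbonyl should ease the step. It reasoned that the alkene of the propenyl group would line up with that carbonyl and help the transition state and the product, but not the reactant diol. The forecaster argued that the ring nitrogen of the aziridin-2-yl group would mute any donation through the bent ring bonds. It expected that nitrogen to attract a hydroxyl hydrogen of the reactant and so to favour the reactant over the transition state. It concluded that the propenyl member would have the lower barrier and put a figure on the gap.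

Energies are given in electronic energy at ωB97M-V/def2-TZVP//B3LYP-D3(BJ)/def2-SVP in the gas phase, unless something else is named, and a barrier is counted from the minimum at the reactant end of the path. The blind forecast that the prop-1-enyl (trans) member would have the lower barrier holds: the barrier in electronic energy above the minimum at the reactant end of the path at ωB97M-V/def2-TZVP//B3LYP-D3(BJ)/def2-SVP in the gas phase for the aziridin-2-yl member, 78.1 kcal/mol, is higher than that for the prop-1-enyl (trans) member, 72.6 kcal/mol. As to the size of the gap, the blind forecast of 3.0 kcal/mol for the gap by which the prop-1-enyl (trans) member would lie below the other, both barriers taken in electronic energy above the minimum at the reactant end of the path at ωB97M-V/def2-TZVP//B3LYP-D3(BJ)/def2-SVP in the gas phase, came out 2.5 kcal/mol too small. Set directly side by side, the barrier in electronic energy above the minimum at the reactant end of the path at ωB97M-V/def2-TZVP//B3LYP-D3(BJ)/def2-SVP in the gas phase of the aziridin-2-yl member lies 5.5 kcal/mol above that of the prop-1-enyl (trans) member.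

What has to be known next is how each transition state is built. Bond orders are Wiberg bond orders in the IAO basis and charges are IAO charges, at B3LYP-D3(BJ)/def2-SVP. Begin with C4-H4, the bond on the atom that carries the group, and ask how it stands against H3-H4. At the transition state of the prop-1-enyl (trans) member, H3-H4 is less advanced than C4-H4, and at the transition state of the aziridin-2-yl member, H3-H4 is less advanced than C4-H4. Then O3-H3, held against the same forming bond: at the transition state of the prop-1-enyl (trans) member, O3-H3 is further along than H3-H4, and at the transition state of the aziridin-2-yl member, O3-H3 is further along than H3-H4. For the two breaking bonds, at the transition state of the aziridin-2-yl member, C4-H4 and O3-H3 are about equally far along.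

Where on the path do these structures sit? The transition state is central in both members. The two members are about the same in the mean share of their change in bond order that the three forming and breaking bonds have made, the charge on O3, the charge on H3 and the synchronicity, all at the transition state. And where does the step end? The reaction energy in electronic energy between the minima at the two ends of the path at ωB97M-V/def2-TZVP//B3LYP-D3(BJ)/def2-SVP in the gas phase for the prop-1-enyl (trans) member, -0.4 kcal/mol, is lower than that for the aziridin-2-yl member, 8.5 kcal/mol.

What remains to inspect is the pair of atoms joined by the breaking C4-H4. The charge on C4 at the transition state of the aziridin-2-yl member, 0.51 e, is more negative than that at the transition state of the prop-1-enyl (trans) member, 0.54 e. The charge on H4 at the transition state of the prop-1-enyl (trans) member, -0.26 e, is more negative than that at the transition state of the aziridin-2-yl member, -0.17 e.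

Does the charge on H4 go along with the barrier here?

In this pair the lower barrier in electronic energy above the minimum at the reactant end of the path at ωB97M-V/def2-TZVP//B3LYP-D3(BJ)/def2-SVP in the gas phase goes with the more negative charge on H4 at the transition state.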